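Let us begin with what the forecaster had in front of it: the structures, the bonds that change, and no number from the calculation. We write the step on the board with its labels: `Cc1cccc(C)c1N1C(=O)[C@H](CO)[N@@+:8]([CH2:9][CH:3]=[CH2:5])([O-:1])C2(CCN(C)CC2)C1=O>>[N:8]1([O:1][CH2:5][CH:3]=[CH2:9])C2(C(N(c3c(C)cccc3C)C([C@@H]1CO)=O)=O)CCN(C)CC2`.

As drawn, the step is a [2,3]-sigmatropic shift of an N-allyl amine oxide.

In the reactant N8 bears a formal positive charge, O1 bears the negative charge, and C9 ties the allyl group to N8. In the product O1 is bonded to both N8 and C5, and the molecule has no formal charges. C5-O1 forms and C9-N8 breaks, while C3-C9 becomes a double bond and C5-C3 drops to a single bond.

The forecaster reasoned that the shift trades separated charges for a neutral product. It expected a strongly exothermic step and an early transition state with both partial bonds long. The forecaster judged that the substitution around quaternary N8 should weaken C9-N8. The neighbouring carbonyl groups should also pull electron density away from N8, and that should lower the barrier further. The hydroxymethyl group should reach the basic oxide oxygen through a weak contact and stabilise the reactant, and part of that stabilisation should be lost at the transition state. In the gas phase the loss of charge separation should carry no penalty. The forecaster concluded that these effects gave one definite value for the barrier. The forecaster expected C9-N8 to stretch at the transition state, helped by the poor donor ability of the nitrogen. The forecaster also expected C5-O1 to be long there, since a strong nucleophile should need little approach.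

Now we turn to the calculation.

Behind both geometries and energies stands OrbMol v2, a neural network potential.

Counting starts at the reactant-side minimum, in gas-phase electronic energy.

We take the balance of the step next, and the calculation gives a reaction energy that comes to -12.5 kcal/mol between the minima at either end. How high is the climb? The step has a 21.3 kcal/mol barrier. The blind forecast of 17.0 kcal/mol for the barrier came out 4.3 kcal/mol too low. The path was followed from a single initial conformer.

Let us look at the saddle point itself. The Wiberg bond orders were taken from GFN2-xTB. For the bond that forms and the bond that breaks, the saddle point shows a bond order of 0.39 for C5-O1 in the transition state and a bond order of 0.33 for C9-N8. Within the allyl unit we find a bond order of 1.48 for C3-C9 and a bond order of 1.46 for C5-C3.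

What about the distances? The optimised reactant has a C9-N8 distance of 1.53 Å at the reactant end of the path, and the saddle point has C9-N8 at 2.07 Å at the saddle. The forecast of 1.95 Å for C9-N8 proved 0.12 Å too short. On the oxygen side, the product has a C5-O1 length of 1.44 Å at the path's product end, and the saddle point has C5-O1 measuring 2.00 Å at the saddle point. The forecast of 2.10 Å for C5-O1 ended up 0.10 Å too long. The potential aims to copy ωB97M-V/def2-TZVPD. To match DFT on similar steps, the energy of the saddle point was lowered by three tenths of a kcal/mol. The drawing leaves out a hydrogen bond from a hydroxyl hydrogen to O1, present at the start and at the saddle point.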